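The first thing the forecaster thought on seeing `C/[N:8]=[CH:6]/C.N/[CH:5]=[N:9]\O>>C[N:8]1[C@H:5](N)[N:9](O)[C@H:6]1C` was that a closure of four atoms would have to sacrifice both pi bonds. As drawn, the new bonds C6-N9 and N8-C5 form, and C6-N8 and C5-N9 drop to single bonds. The product is a ring of four atoms. Partner A is `C/[CH:6]=[N:8]/C`, which bears C6 and N8, and partner B is `N/[CH:5]=[N:9]\O`, which bears C5 and N9. Methyl groups stand on C6 and N8, an amino group on C5 and a hydroxyl group on N9.

Which of the two new bonds would be the shorter contact at the transition state? The forecaster reasoned that the amino group on C5 and the oxygen lone pairs next to N9 would make N9 the attacking atom. It judged that C6 would be the natural electrophilic site of partner A. The forecaster expected C6-N9 to be the closer contact on those grounds. It reasoned that the amino group would deactivate C5 as an electrophile and that N8 would attack only weakly, so N8-C5 should remain a long contact.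

How would the energy of such a closure look? The forecaster argued that losing both pi bonds would push the barrier up. It reasoned that a symmetric closure of four atoms would carry a penalty of its own. The forecaster assumed that charge stabilization would offer no strong relief. It judged that the donor on partner B and the oxygen on N9 should take back only part of that cost.

And what kind of transition state would this be overall? The forecaster concluded that one bond well along and the other barely begun would make a central transition state.

How long are the two new bonds in the calculation? The optimised structure has a C6-N9 distance of 1.72 Å at the transition state. The forecast of 1.90 Å for C6-N9 came out 0.18 Å too long. The other new bond shows an N8-C5 distance of 2.28 Å. The forecast of 2.30 Å for N8-C5 came out 0.02 Å too long, which counts as a hit. For comparison, the finished ring has a C6-N9 distance of 1.48 Å at the product end of the path and an N8-C5 distance of 1.49 Å.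

How far have the bonds changed at that point on the path? Charges are IAO charges and bond orders are Wiberg bond orders in the IAO basis, at B3LYP-D3(BJ)/def2-SVP. The two new bonds carry a C6-N9 bond order of 0.60 at the transition state and an N8-C5 bond order of 0.21. The two bonds drawn double in the partners show a C6-N8 bond order of 1.26 and a C5-N9 bond order of 1.25. C6-N9 has covered 62% of the way to its product bond order, and N8-C5 has covered 23% of the way to its product bond order. The two forming bonds have made 43% of their change in bond order on average, with a synchronicity of 0.54 at the transition state. The path runs in one stage. The blind forecast that the transition state would be central holds: this is a central transition state.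

Where does the charge go on the way up? Partner B has given up 0.33 e of charge at the transition state, and partner A has taken up 0.33 e of charge at the transition state. On the atoms of the partners, the path shows -0.28 e on N8 at the reactant end of the path, then -0.55 e on N8 at the transition state. Beside these stand 0.11 e on C5 at the reactant end of the path and 0.22 e on C5 at the transition state.

Which pair of frontier orbitals lies closer in the separate partners? The gap from the HOMO of partner A to the LUMO of partner B at B3LYP-D3(BJ)/def2-SVP, 7.8 eV, is larger than the gap from the HOMO of partner B to the LUMO of partner A at B3LYP-D3(BJ)/def2-SVP, 5.9 eV.

That leaves the energy of the step. What follows is electronic energy at ωB97M-V/def2-TZVP on geometries from B3LYP-D3(BJ)/def2-SVP in the gas phase wherever nothing else is named, with each barrier counted from the complex of the two partners. The two ends of the path are separated by a reaction energy of 9.4 kcal/mol in electronic energy between the minima at the two ends of the path at ωB97M-V/def2-TZVP//B3LYP-D3(BJ)/def2-SVP in the gas phase. The climb itself comes out as a barrier of 53.1 kcal/mol in electronic energy above the complex of the two partners at ωB97M-V/def2-TZVP//B3LYP-D3(BJ)/def2-SVP in the gas phase. The blind forecast of 38.0 kcal/mol for the barrier in electronic energy above the complex of the two partners at ωB97M-V/def2-TZVP//B3LYP-D3(BJ)/def2-SVP in the gas phase came out 15.1 kcal/mol too low.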